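Chair or boat: which shape of the six-atom ring carries this rearrangement over its saddle point at the lower barrier?

I start from the reactant, `C[Si](C)(C)O[C:7](=[CH2:2])[O:5][CH2:8]/[CH:3]=[CH:1]/C#N`. I read it atom by atom. C7 carries a double bond to the methylene end C2, an oxygen bearing the trimethylsilyl group, and O5. O5 leads on to C8, a methylene carbon. C8 is joined to C3, and C3 is double-bonded to C1. C1 carries the cyano group. Now I count along the chain: C2, C7, O5, C8, C3, C1. That is six atoms, and the two ends of the chain are C2 and C1.

I commit to the bond changes. C2-C1 forms. O5-C8 breaks. C7-O5 rises to a double bond. C8-C3 rises to a double bond. C2-C7 drops to a single bond. C3-C1 drops to a single bond. No bond to silicon changes in the drawing. The whole change, written out, is `C[Si](C)(C)O[C:7](=[CH2:2])[O:5][CH2:8]/[CH:3]=[CH:1]/C#N>>C[Si](C)(C)O[C:7]([CH2:2][C@H:1](C#N)[CH:3]=[CH2:8])=[O:5]`.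

Both paths make and break the same bonds, and they go by different names. One is the boat path, the other the chair path. At the saddle point of the boat path, the six atoms lie roughly as in the boat form of cyclohexane. At that of the chair path, they lie roughly as in its chair form. The boat path ends in `[CH2:8]=[CH:3][C@@H:1](C#N)[CH2:2][C:7](=[O:5])O[Si](C)(C)C`. The chair path ends in `[CH2:8]=[CH:3][C@H:1](C#N)[CH2:2][C:7](=[O:5])O[Si](C)(C)C`. In each product C1 holds a hydrogen, the cyano group, the vinyl group made of C3 and C8, and C2. The two drawings are mirror images, but the hand drawn at that centre is arbitrary: the reactant is achiral, so each path gives both enantiomers.

Three things are open. How far has each path come at its saddle point? How high is each barrier? What differs between the two transition states?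

I fix my terms now: the bond orders are of Wiberg's kind, in the IAO basis and the charges are IAO charges, at B3LYP-D3(BJ)/def2-SVP.

I take the boat path. Its saddle point has lengths of 2.53 Å for C2-C1 and 1.89 Å for O5-C8 at the boat transition state. Which of the two bonds has come further there? At the boat transition state, C2-C1 is less advanced than O5-C8.

Now the chair path. The optimised structure has lengths of 2.45 Å for C2-C1 and 1.88 Å for O5-C8 at the chair transition state. I put the same question to this saddle point. O5-C8 is further along than C2-C1 at the chair transition state.

Where do the saddle points stand along the way from reactant to product? The transition state is early in both paths. Set side by side, the two paths are about the same in the O5-C8 distance, the charge on C2, the charge on O5, the charge on C8 and the charge on C1, all at the transition state.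

Next come the energies. Unless the sentence names something else, read every energy as electronic energy at ωB97M-V/def2-TZVP on geometries from B3LYP-D3(BJ)/def2-SVP in the gas phase and every barrier as measured from the reactant at its lowest located minimum. I begin with the two ends of the paths. In the calculation, the reaction energy in electronic energy between the reactant and the product, each at its lowest located minimum at ωB97M-V/def2-TZVP//B3LYP-D3(BJ)/def2-SVP in the gas phase on the boat path, -31.6 kcal/mol, and that on the chair path, -31.6 kcal/mol, are about the same.

Now the climb from the shared reactant to each saddle point. From the boat path to the chair path the barrier in electronic energy above the reactant at its lowest located minimum at ωB97M-V/def2-TZVP//B3LYP-D3(BJ)/def2-SVP in the gas phase goes down by 2.8 kcal/mol, from 29.5 kcal/mol to 26.7 kcal/mol. For the fork as drawn, the chair path is favoured over the boat path, of the paths computed. A second pair of barriers belongs here: the barrier in electronic energy above the reactant at its lowest located minimum at B3LYP-D3(BJ)/def2-SVP in the gas phase on the chair path, 21.5 kcal/mol, is lower than that on the boat path, 23.4 kcal/mol.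

Back at the saddle points, I look at the forming bond. In the optimised structures, C2-C1 at the boat transition state, 2.53 Å, is longer than that bond at the chair transition state, 2.45 Å.

Does the C2-C1 distance at the transition state go along with the barrier here?

In this pair the lower barrier in electronic energy above the reactant at its lowest located minimum at ωB97M-V/def2-TZVP//B3LYP-D3(BJ)/def2-SVP in the gas phase goes with the shorter C2-C1 distance at the transition state.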